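`[H]/N=[CH:2]\[O:6][CH:4](CC)[C:5](N)=O`

Let us begin with what stands on the board. C2 is an imine carbon, doubly bonded to a nitrogen that carries one hydrogen, and it is joined through O6 to C4. C4 carries an ethyl group and a hydrogen, and its remaining neighbour is C5, the carbonyl carbon of a primary amide group. We write the reaction as drawn: `[H]/N=[CH:2]\[O:6][CH:4](CC)[C:5](N)=O>>[H]/N=[CH:2]/[C:5](N)=O.CC[CH:4]=[O:6]`. Reading across, we see that C5-C2 forms, C4-C5 breaks, O6-C2 breaks, and C4-O6 rises to a double bond. The amide group moves from C4 to C2, and one molecule becomes two. The reacting atoms C2, O6, C4 and C5 form a ring of four atoms at the transition state.

What would one expect from these structures alone? The forecaster reasoned that C5 would have to be partly bonded to two centres at once with poor orbital overlap, and it expected a high barrier from that. The forecaster thought that the loss of C4-C5 and the gain of C5-C2 should develop first as one migration, and that O6-C2 would break only once the amide group was largely settled on C2. The forecaster judged that with bonds partly broken and partly formed across the ring the transition state should sit at a central position. The forecaster concluded that the migration should precede the carbon-oxygen cleavage so clearly that the path would run in two recognisable stages.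

Now we walk along the path from the reactant end, and we turn to the calculation. The level is B3LYP-D3(BJ)/def2-SVP in the gas phase and the energies are given in electronic energy, unless something else is named; a barrier is counted from the minimum at the reactant end of the path. The charges are IAO charges and the bond orders are of Wiberg's kind, in the IAO basis. Let us put our fingers on C5-C2, C4-C5 and O6-C2 on the climb. 24% into the stretch of the path in which the bonds change, the electronic energy at B3LYP-D3(BJ)/def2-SVP in the gas phase stands at 52.8 kcal/mol above the minimum at the reactant end of the path; C5-C2 is 2.21 Å long (bond order 0.08), C4-C5 is 1.97 Å long (0.70), O6-C2 is 1.38 Å long (0.95).

Where does the transition state lie? The transition state comes at 56% of the stretch of the path in which the bonds change. The blind forecast that the transition state would be central holds: judged by how far the bond changes have come at the transition state, 54% on average (under 40% early, over 60% late), the transition state is central; the per cent of the stretch says where it lies on the way, which is another measure. At that saddle point we look again at C5-C2, C4-C5 and O6-C2. 56% into the stretch of the path in which the bonds change, the electronic energy at B3LYP-D3(BJ)/def2-SVP in the gas phase stands at 83.9 kcal/mol above the minimum at the reactant end of the path; C5-C2 is 1.84 Å long (bond order 0.54), C4-C5 is 2.29 Å long (0.22), O6-C2 is 1.52 Å long (0.74).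

How high is the saddle point? The calculation gives a barrier in electronic energy above the minimum at the reactant end of the path at ωB97M-V/def2-TZVP//B3LYP-D3(BJ)/def2-SVP in the gas phase that comes to 88.9 kcal/mol. Right beside it stands a barrier in electronic energy above the minimum at the reactant end of the path at B3LYP-D3(BJ)/def2-SVP in the gas phase that comes to 83.9 kcal/mol. The blind forecast of 48.0 kcal/mol for the barrier in electronic energy above the minimum at the reactant end of the path at B3LYP-D3(BJ)/def2-SVP in the gas phase was 35.9 kcal/mol too low.

And do the bonds change together or one after the other? The blind forecast that C4-C5 would change before O6-C2 along the path holds: along the path O6-C2 lags behind C4-C5. C4-C5 is half changed at 42% of the stretch of the path in which the bonds change, and O6-C2 is half changed at 67% of that stretch. As for the shape of the path, the blind forecast that the path would run in two stages does not hold: the path has a single stage.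

The point at 56% of the stretch of the path in which the bonds change is not the path's end: its energy stands 78.4 kcal/mol above the minimum at the product end of the path. The step carries a reaction energy in electronic energy between the minima at the two ends of the path at B3LYP-D3(BJ)/def2-SVP in the gas phase that comes to 5.5 kcal/mol.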